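The diene `[CH2:8]=[CH:3][C:9](=[CH2:4])Cl` carries a chlorine atom on C9, an inner carbon of its four-carbon chain, and ends in the two methylene carbons C4 and C8. Its partner `CO/[CH:1]=[CH:6]/[N+](=O)[O-]` has one carbon-carbon double bond, C6-C1, with a methoxy group on C1 and a nitro group on C6. In the product `CO[C@@H:1]1[CH2:4][C:9](Cl)=[CH:3][CH2:8][C@H:6]1[N+](=O)[O-]` a six-membered ring has closed. C8-C6 forms and C4-C1 forms, while C8-C3, C9-C4 and C6-C1 each drop to a single bond and C3-C9 rises to a double bond that bears the chlorine. At the saddle point the reacting atoms form a ring of six atoms, in the exo shape.

The forecaster reasoned that the nitro group makes the alkene a stronger acceptor, so that the barrier should lie below that of an unactivated pair. It reasoned that the donating methoxy group would cancel part of this help, and that the diene would have to pay to reach its s-cis form. For the reaction energy, the forecaster argued that trading two pi bonds for two sigma bonds should release much energy. It thought that the neighbouring methoxy and nitro groups on the new ring would take some of this back.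

A convention comes before any number: unless something else is named, an energy here is an electronic energy at ωB97M-V/def2-TZVP on geometries from B3LYP-D3(BJ)/def2-SVP in the gas phase, and a barrier is counted from the separated molecules. The calculation finds a 22.2 kcal/mol barrier in electronic energy above the separated molecules at ωB97M-V/def2-TZVP//B3LYP-D3(BJ)/def2-SVP in the gas phase. The blind forecast of 19.0 kcal/mol for the barrier in electronic energy above the separated molecules at ωB97M-V/def2-TZVP//B3LYP-D3(BJ)/def2-SVP in the gas phase was 3.2 kcal/mol too low. On the energy of the whole step, the blind forecast of -34.0 kcal/mol for the reaction energy in electronic energy between the separate, relaxed molecules of the two sides at ωB97M-V/def2-TZVP//B3LYP-D3(BJ)/def2-SVP in the gas phase was 12.0 kcal/mol too high.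

The same saddle point can be quoted in other kinds of energy. For the vibrational ground level, going from electronic energy to electronic energy with zero-point energy at B3LYP-D3(BJ)/def2-SVP in the gas phase raises the barrier, counted from the separated molecules, by 1.4 kcal/mol. Going from electronic energy to enthalpy at B3LYP-D3(BJ)/def2-SVP in the gas phase moves the barrier, counted from the separated molecules, by 0.7 kcal/mol, which counts as about the same. With the entropy term included, going from electronic energy to free energy (harmonic, 1 atm) at B3LYP-D3(BJ)/def2-SVP in the gas phase raises the barrier, counted from the separated molecules, by 15.0 kcal/mol. In the treatment of low modes after Grimme, the entropy of each vibration lies between that of a harmonic oscillator and that of a free rotor, closer to the rotor the softer the vibration, while zero-point energy and enthalpy stay harmonic. With this treatment and the other standard state, the saddle point shows a 35.7 kcal/mol barrier in free energy (low modes after Grimme, 1 M) above the separated molecules at ωB97M-V/def2-TZVP//B3LYP-D3(BJ)/def2-SVP in the gas phase.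

The remaining question is where the count begins. The two partners form a complex on the way to the saddle point, and the climb from there comes out as a 26.1 kcal/mol barrier in electronic energy above the complex of the two partners at ωB97M-V/def2-TZVP//B3LYP-D3(BJ)/def2-SVP in the gas phase.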